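Look at the bonds that have to change in `C[C:9]#[N+:8][C-:7](CC#N)[CH:3]=[C:5](C)[CH3:1]>>C/[CH:9]=[N:8]/[C:7](CC#N)=[CH:3]\[C:5](C)=[CH2:1]`: H1-C9 forms and H1-C1 breaks. The step drawn here, read from left to right, is a [1,6] shift of hydrogen from a methyl group, cis to the dipole on the far carbon of the vinyl group, to the nitrile carbon of a C-vinyl nitrile ylide, giving a 2-azatriene. Now read the drawing with me. Where does H1 start? On C1, one of the two methyl carbons on C5. Where does it land? On C9, the nitrile carbon, which carries a methyl group of its own. Follow the chain between them and you pass C1, C5, C3, C7, N8 and C9. The skeleton reorganises around the moving hydrogen: C1-C5 rises to a double bond, C5-C3 drops to a single bond, C3-C7 rises to a double bond, and N8-C9 drops from a triple to a double bond.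

Two questions stay open. How high is the saddle point of this move? And is there one number for that height, or several? You need a convention before any figure. Unless something else is named, an energy here is an electronic energy at ωB97M-V/def2-TZVP on geometries from B3LYP-D3(BJ)/def2-SVP in the gas phase and a barrier is counted from the reactant at its lowest located minimum. So what is the climb? The calculation finds a barrier of 13.7 kcal/mol in electronic energy above the reactant at its lowest located minimum at ωB97M-V/def2-TZVP//B3LYP-D3(BJ)/def2-SVP in the gas phase.

Now take the kinds of energy in turn, starting from this bare electronic value. With zero-point energy in the count, the same saddle point carries a barrier of 11.3 kcal/mol in electronic energy with zero-point energy above the reactant at its lowest located minimum at ωB97M-V/def2-TZVP//B3LYP-D3(BJ)/def2-SVP in the gas phase. Enthalpy comes next, with a barrier of 10.5 kcal/mol in enthalpy above the reactant at its lowest located minimum at ωB97M-V/def2-TZVP//B3LYP-D3(BJ)/def2-SVP in the gas phase. For free energy, you get a barrier of 12.6 kcal/mol in free energy (harmonic, 1 atm) above the reactant at its lowest located minimum at ωB97M-V/def2-TZVP//B3LYP-D3(BJ)/def2-SVP in the gas phase. What about the softest vibrations? The treatment after Grimme places each vibration's entropy between that of a harmonic oscillator and that of a free rotor, the softer the vibration the closer to the rotor, while zero-point energy and enthalpy stay harmonic. Treated that way, the saddle point carries a barrier of 12.0 kcal/mol in free energy (low modes after Grimme, 1 atm) above the reactant at its lowest located minimum at ωB97M-V/def2-TZVP//B3LYP-D3(BJ)/def2-SVP in the gas phase. And the standard state? The harmonic case has a barrier of 12.6 kcal/mol in free energy (harmonic, 1 M) above the reactant at its lowest located minimum at ωB97M-V/def2-TZVP//B3LYP-D3(BJ)/def2-SVP in the gas phase, and the low-mode case has a barrier of 12.0 kcal/mol in free energy (low modes after Grimme, 1 M) above the reactant at its lowest located minimum at ωB97M-V/def2-TZVP//B3LYP-D3(BJ)/def2-SVP in the gas phase.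

Keep the geometries now and swap the functional. What do the other levels say about these same structures? With the saddle point and the minima on both sides kept as optimised at B3LYP-D3(BJ)/def2-SVP, the barrier in electronic energy above the reactant at its lowest located minimum in the gas phase comes to 11.0 kcal/mol at B3LYP-D3(BJ)/def2-SVP, 13.9 kcal/mol at M06-2X/6-311+G(d,p), 10.0 kcal/mol at PBE0-D3(BJ)/def2-TZVP, 13.2 kcal/mol at ωB97X-D/def2-TZVP and 13.7 kcal/mol at ωB97M-V/def2-TZVP. How does each one sit against the level that made the geometries? Taken one at a time, from B3LYP-D3(BJ)/def2-SVP to M06-2X/6-311+G(d,p)//B3LYP-D3(BJ)/def2-SVP the barrier, counted from the reactant at its lowest located minimum, rises by 2.9 kcal/mol; both barriers are in electronic energy in the gas phase. Next, from B3LYP-D3(BJ)/def2-SVP to ωB97X-D/def2-TZVP//B3LYP-D3(BJ)/def2-SVP the barrier, counted from the reactant at its lowest located minimum, rises by 2.2 kcal/mol; both barriers are in electronic energy in the gas phase. Then, from B3LYP-D3(BJ)/def2-SVP to PBE0-D3(BJ)/def2-TZVP//B3LYP-D3(BJ)/def2-SVP the barrier, counted from the reactant at its lowest located minimum, moves by 1.0 kcal/mol: the two values count as about the same; both barriers are in electronic energy in the gas phase.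

What happens once a continuum surrounds the molecule? You have two solvents here, each with two models. For the first solvent, the barrier, counted from the reactant at its lowest located minimum, rises by 1.5 kcal/mol on the way from the gas phase into a conductor-like polarizable continuum model of acetonitrile, at B3LYP-D3(BJ)/def2-SVP, in electronic energy, and the barrier, counted from the reactant at its lowest located minimum, rises by 2.3 kcal/mol on the way from the gas phase into the SMD (solvation model based on density) continuum model of acetonitrile, at B3LYP-D3(BJ)/def2-SVP, in electronic energy. For the second, the barrier, counted from the reactant at its lowest located minimum, moves by 0.9 kcal/mol on the way from the gas phase into a conductor-like polarizable continuum model of toluene, at B3LYP-D3(BJ)/def2-SVP, in electronic energy: the two values count as about the same, and the barrier, counted from the reactant at its lowest located minimum, rises by 1.5 kcal/mol on the way from the gas phase into the SMD (solvation model based on density) continuum model of toluene, at B3LYP-D3(BJ)/def2-SVP, in electronic energy.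

Where does the step lead? The path has a -25.6 kcal/mol reaction energy in electronic energy between the minima at the two ends of the path at ωB97M-V/def2-TZVP//B3LYP-D3(BJ)/def2-SVP in the gas phase. It also shows a -19.4 kcal/mol reaction energy in electronic energy between the minima at the two ends of the path at B3LYP-D3(BJ)/def2-SVP in the gas phase.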